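Notes to self on the hydrogen shift in `C=C/C=C\CC(OC)OC`, forecast against calculation. The forecaster could see the two drawn structures, the list of bonds that change, the level and the medium. It could see no energy, no length and no bond order. The labelled reaction is `COC(OC)[CH2:7]/[CH:9]=[CH:6]\[CH:3]=[CH2:2]>>COC(OC)/[CH:7]=[CH:9]/[CH:6]=[CH:3]\[CH3:2]`.

What anyone can read off the drawing: H7 sits on C7, the saturated carbon next to the acetal carbon. The chain then runs C7, C9, C6, C3, C2, with C2 as the methylene end. H7-C7 breaks and H7-C2 forms. C7-C9 rises to a double bond and C9-C6 drops to a single bond. C6-C3 rises to a double bond and C3-C2 drops to a single bond. The product is `C/C=C\C=C\C(OC)OC`.

Now the reasoning from the structures alone. The forecaster pictured the hydrogen passing from one chain end to the other in a single cyclic event. The forecaster reasoned that the hydrogen would have to be partly transferred while both double bonds reorganise, so the barrier should be intrinsically high. It thought the acetal substituent would neither help nor hinder the shift much. The forecaster argued that locking the chain into a cyclic shape should add to the cost in free energy. On geometry, the forecaster reasoned that both ends are carbon and that the step should be close to thermoneutral, so the hydrogen should lie roughly midway. It thought the more substituted origin carbon would pull the saddle point slightly to the reactant side, so the breaking bond should be a bit shorter than the forming one. The guessed look of the transition state was central.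

Geometry comes up front in the computed results. The breaking bond starts with H7-C7 at 1.10 Å at the reactant end of the path, and the optimised saddle point has H7-C7 at 1.43 Å at the transition state. The forecast of 1.42 Å for H7-C7 was 0.01 Å too short, which counts as a hit. The new bond shows H7-C2 at 1.43 Å. For this second distance, the forecast of 1.48 Å for H7-C2 was 0.05 Å too long, which counts as a hit.

Next question: how far along are the bonds? A convention to keep in mind: charges are IAO charges and bond orders are Wiberg bond orders in the IAO basis, at B3LYP-D3(BJ)/def2-SVP. The saddle point carries a bond order of 0.46 for H7-C7 at the transition state and a bond order of 0.46 for H7-C2. By that count, the two forming and breaking bonds have made 50% of their change in bond order on average. On where the saddle point lies, the blind forecast that the transition state would be central holds: the transition state is central.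

Then the energy, again with its convention up front: what follows is free energy (harmonic, 1 atm) at ωB97M-V/def2-TZVP on geometries from B3LYP-D3(BJ)/def2-SVP in the gas phase wherever nothing else is named, with each barrier counted from the reactant at its lowest located minimum. The climb comes out as a 35.5 kcal/mol barrier in free energy (harmonic, 1 atm) above the reactant at its lowest located minimum at ωB97M-V/def2-TZVP//B3LYP-D3(BJ)/def2-SVP in the gas phase. As to that height, the blind forecast of 36.0 kcal/mol for the barrier in free energy (harmonic, 1 atm) above the reactant at its lowest located minimum at ωB97M-V/def2-TZVP//B3LYP-D3(BJ)/def2-SVP in the gas phase was 0.5 kcal/mol too high, which counts as a hit.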